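A: Start with the drawing of the hydroxy member, `N[C:2](=O)[C:4](N)(O)[C-:6]=[NH2+:1]`. C4 is a saturated carbon that bears the carboxamide carbon C2, an amino group, a hydroxy group and C6. C6 has the formal negative charge and is joined to the positively charged N1.

B: And the partner?

A: The amino member is `N[C:2](=O)[C:4](N)(N)[C-:6]=[NH2+:1]`. The hydroxy group on C4 is replaced by a second amino group, and nothing else differs.

B: Where does that group sit relative to the reacting atoms?

A: Directly on one of them. In the hydroxy member C4-C2 breaks and C2-C6 forms, and the three carbons make up a ring of three atoms at the transition state. The whole step is `N[C:2](=O)[C:4](N)(O)[C-:6]=[NH2+:1]>>N[C:2](=O)/[C:6]([NH2:1])=[C:4](\N)O`.

B: What would one expect from the structures alone?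

A: The forecaster reasoned that C4 takes on positive character as the carboxamide group departs. It thought that nitrogen lone pairs would relieve this better than oxygen lone pairs. The forecaster also argued that lone-pair repulsion would place the reactant with two amino groups higher in energy. The hydroxy group, it thought, could tie itself to the amide oxygen and hold the migrating group in place.

B: Then we need energies. What is the convention?

A: For all that comes now, barriers are counted from the minimum at the reactant end of the path; unless something else is named they are given in electronic energy, in the gas phase, at ωB97M-V/def2-TZVP//B3LYP-D3(BJ)/def2-SVP. The calculation gives the effect of the exchange: the barrier in electronic energy above the minimum at the reactant end of the path at ωB97M-V/def2-TZVP//B3LYP-D3(BJ)/def2-SVP in the gas phase of the hydroxy member lies 1.7 kcal/mol above that of the amino member.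

B: On the order of the two members?

A: The blind forecast that the amino member would have the lower barrier holds: the barrier in electronic energy above the minimum at the reactant end of the path at ωB97M-V/def2-TZVP//B3LYP-D3(BJ)/def2-SVP in the gas phase for the hydroxy member, 24.1 kcal/mol, is higher than that for the amino member, 22.4 kcal/mol.

B: And the size of the gap?

A: Here the blind forecast of 3.0 kcal/mol for the gap by which the amino member would lie below the other, both barriers taken in electronic energy above the minimum at the reactant end of the path at ωB97M-V/def2-TZVP//B3LYP-D3(BJ)/def2-SVP in the gas phase, came out 1.3 kcal/mol too large, which counts as a hit.

B: Now the transition states. The varied group stands on C4. How far has the bond from C4 to the migrating carbon come?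

A: A definition is due: by bond order is meant the Wiberg bond order in the IAO basis, at B3LYP-D3(BJ)/def2-SVP. For that bond the calculation finds that the share of its change in bond order that C2-C4 has made at the transition state of the amino member, 49%, and the share of its change in bond order that C4-C2 has made at the transition state of the hydroxy member, 52%, are about the same.

B: And the bond to C6?

A: There the share of its change in bond order that C2-C6 has made at the transition state of the amino member, 32%, and that at the transition state of the hydroxy member, 35%, are about the same.

B: How evenly do the bonds change, and where does the saddle point lie?

A: By the calculation, the synchronicity at the transition state of the amino member, 0.80, and that at the transition state of the hydroxy member, 0.80, are about the same. As for the position on the path, the transition state is central in both members.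

B: Where does each step end?

A: The calculation finds that the reaction energy in electronic energy between the minima at the two ends of the path at ωB97M-V/def2-TZVP//B3LYP-D3(BJ)/def2-SVP in the gas phase for the amino member, -39.3 kcal/mol, and that for the hydroxy member, -38.9 kcal/mol, are about the same.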